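I have two reactions to read. The first reaction is `CC(O)(C[CH2:9]C)[CH:10]=[O:3]>>CC1(O)C[CH:9](C)[CH:10]1[OH:3]`. The second reaction is `C[CH2:2][CH:11](N)[C:6](C)(C)[O:8]N>>C[CH2:2][C:6](C)(C)[CH:11](N)[O:8]N`. I take them one at a time, and I read the drawings before I ask for any energy.

I start with the first reaction. One molecule goes in, `CC(O)(C[CH2:9]C)[CH:10]=[O:3]`. It is an open chain with an aldehyde at one end. The aldehyde carbon is C10 and its oxygen is O3. C10 hangs on a carbon with four different partners: a methyl group, a hydroxyl group, C10 itself and a methylene group. That methylene group leads on to C9. C9 carries a methyl group and two hydrogens, and one of these is H9. I commit to that map.

Now the changes. C9-H9 breaks. O3-H9 forms. So the hydrogen moves from carbon to the aldehyde oxygen. C9-C10 forms. C10-O3 drops to a single bond. I count: two bonds form, one breaks. The reacting atoms are C9, C10, O3 and H9, and at the transition state they form a ring of four atoms. What comes out is `CC1(O)C[CH:9](C)[CH:10]1[OH:3]`. The chain has closed on itself. The product has a ring of four carbons. The aldehyde is gone. A second hydroxyl group stands in its place, next to the one that was there from the start. Nothing has left the molecule. How high is the barrier? I need the convention in place, then the values.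

All barriers here stand at ωB97M-V/def2-TZVP on geometries from B3LYP-D3(BJ)/def2-SVP in the gas phase; each barrier is counted from the minimum at the reactant end of the path. The frequencies at B3LYP-D3(BJ)/def2-SVP give the zero-point and thermal terms; the temperature is 298.15 K. The barrier of the first reaction, kind by kind, in kcal/mol: 83.2 (electronic energy), 79.9 (with zero-point energy), 79.4 (enthalpy), 81.0 (free energy, harmonic, 1 atm), 80.6 (free energy, low modes after Grimme, 1 M).

I leave these five values where they stand and turn to the second reaction. One molecule goes in again, `C[CH2:2][CH:11](N)[C:6](C)(C)[O:8]N`. It is an open chain too. I look at two neighbouring carbons, C11 and C6. C11 carries a hydrogen, an amino group and C2. C2 is the methylene carbon of an ethyl group. C6 carries two methyl groups and O8. O8 bears an amino group of its own. That is the map.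

Now the changes. C11-C2 breaks. C6-C2 forms. The ethyl group moves over from one carbon to its neighbour. C6-O8 breaks. C11-O8 forms. The oxygen, with its amino group, goes the opposite way. I count: two bonds form, two break. The reacting atoms are C2, C6, C11 and O8, and at the transition state they form a ring of four atoms. What comes out is `C[CH2:2][C:6](C)(C)[CH:11](N)[O:8]N`. It is still an open chain. C11 now holds both the amino group and O8. C6 now holds four carbons: two methyl groups, C2 and C11. Two groups have swapped places, and every atom is still there. The same question again: how high is the barrier?

The second reaction's barrier in kcal/mol: electronic energy 85.7; with zero-point energy 81.2; enthalpy 81.8; free energy (harmonic, 1 atm) 80.6; free energy (low modes after Grimme, 1 M) 80.6.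

Now I set the two side by side. In the first reaction a hydrogen is among the atoms whose bonds form or break, in the second reaction none is; both start from one molecule and end as one. The drawings show other things as well. In both, the reacting atoms form a ring of four atoms at the transition state. The first reaction closes a carbon ring and turns an aldehyde into an alcohol. The second reaction ends as an open chain with all its groups still there, moved to new carbons. The first molecule has oxygen beside carbon and hydrogen; the second has nitrogen too. In the first reaction a double bond goes to a single one; the second reaction has single bonds on both sides of the arrow. The two reactions differ in many things.

What does zero-point energy do to each barrier? In the calculation, adding zero-point energy moves the second reaction's barrier by -4.5 kcal/mol and the first reaction's by -3.3 kcal/mol: the second reaction's step is the lower by 1.2 kcal/mol. Next comes the step from enthalpy to free energy. Here going from enthalpy to free energy (harmonic, 1 atm) moves the first reaction's barrier by +1.6 kcal/mol and the second reaction's by -1.2 kcal/mol: the first reaction's step is the higher by 2.8 kcal/mol. How do the two zero-point steps stand among other computed reactions? I hold each against its own group. The first reaction's zero-point step, -3.3 kcal/mol, lies between the first and the last tenth of the 2,900 computed reactions from one molecule with a hydrogen among the atoms whose bonds form or break: median -3.7 kcal/mol, first and last tenth -5.5 kcal/mol and -2.6 kcal/mol. -4.5 kcal/mol is the second reaction's zero-point step; the 4,051 computed reactions from one molecule with no hydrogen among the atoms whose bonds form or break have a median of -1.8 kcal/mol, with the first tenth at -3.3 kcal/mol and the last at -0.8 kcal/mol: it lies below the first.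

Next comes the standard state. Moving the standard state from 1 atm to 1 M leaves both free-energy barriers as they are: in each reaction one species goes in and one saddle point comes out. Where does that leave the two barriers at the two ends of the ladder? The computed values say that in electronic energy the second reaction's barrier is the higher by 2.5 kcal/mol; in free energy (low modes after Grimme, 1 M) the two are equal: the gap has closed. And how does this pair stand among pairs of its kind? Against the run of pairs of this kind, of which 81 in 100 show it, the reaction with a hydrogen among the atoms whose bonds form or break does not have the lower zero-point step.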